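I start with the drawing: `[O:4]=[CH2:6].C[N:8]([NH2:5])[CH2:7]C>>C[CH2:7][CH2:6][OH:4].[H]/[N:5]=[N:8]/C`. What sits where? N8 carries a methyl group and an ethyl group. C7 is the methylene carbon of that ethyl group. N5 sits on N8 and carries H5 and one further hydrogen. In `[CH2:6]=[O:4]`, C6 is double-bonded to O4 and carries two hydrogens. On the right side, C7 is bonded to C6, the former H5 sits on O4, and N8 keeps its methyl group.

I count the changes. Two bonds form: C6-C7 and O4-H5. Two bonds break: C7-N8 and N5-H5. N8-N5 rises to a double bond. C6-O4 drops to a single bond. Six atoms make up the ring at the transition state: H5, N5, N8, C7, C6 and O4.

What would a forecaster make of this? The forecaster reasoned that the hydrogen on N5 was the weak link. It reasoned that the lone pair on N5 would push toward N8 as H5 left. The forecaster expected N5-H5 to change before C6-C7. The forecaster thought the carbon shift would be the hard part, because a saturated carbon would overlap poorly while passing between N8 and C6. It judged that this shift would set the cost of the barrier. The forecaster expected a late transition state, with H5 already moved. It pictured a path in two stages: hydrogen transfer, then alkyl shift.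

Now I walk the path. I fix the terms once: unless something else is named, an energy here is an electronic energy at B3LYP-D3(BJ)/def2-SVP in the gas phase, and a barrier is counted from the complex of the two partners. Bond orders are Wiberg bond orders in the IAO basis.

I look at C7-N8 and N5-H5. 26% into the stretch of the path in which the bonds change, the electronic energy at B3LYP-D3(BJ)/def2-SVP in the gas phase stands at 55.4 kcal/mol above the complex of the two partners; C6-C7 is 2.58 Å long (bond order 0.08), O4-H5 is 1.76 Å long (0.07), C7-N8 is 2.02 Å long (0.71), N5-H5 is 1.03 Å long (0.83).

Where does the transition state lie? The transition state lies at 59% of the stretch of the path in which the bonds change.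

How far have the bond changes come there? The blind forecast that the transition state would be late does not hold: judged by how far the bond changes have come at the transition state, 37% on average (under 40% early, over 60% late), the transition state is early; the per cent of the stretch says where it lies on the way, which is another measure.

How high does the transition state stand? The calculation gives a barrier in electronic energy above the complex of the two partners at ωB97M-V/def2-TZVP//B3LYP-D3(BJ)/def2-SVP in the gas phase that comes to 77.9 kcal/mol. Next comes a barrier in electronic energy above the complex of the two partners at B3LYP-D3(BJ)/def2-SVP in the gas phase that comes to 68.3 kcal/mol. The blind forecast of 38.0 kcal/mol for the barrier in electronic energy above the complex of the two partners at B3LYP-D3(BJ)/def2-SVP in the gas phase came out 30.3 kcal/mol too low.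

Do the bonds change together or one after the other? Along the path N5-H5 lags behind C7-N8, and along the path O4-H5 lags behind C7-N8. On the two bonds to H5, along the path N5-H5 and O4-H5 change together. The blind forecast that N5-H5 would change before C6-C7 along the path stays open: the calculation does not settle it.

Now the shape of the whole path. The forecast that the path would run in two stages does not hold: the path runs in one stage.

I go on to C6-C7 and O4-H5. 98% into the stretch of the path in which the bonds change, the electronic energy at B3LYP-D3(BJ)/def2-SVP in the gas phase stands at 23.1 kcal/mol above the complex of the two partners; C6-C7 is 1.67 Å long (bond order 0.96), O4-H5 is 0.98 Å long (0.73), C7-N8 is 2.66 Å long (0.03), N5-H5 is 1.62 Å long (0.15).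

At 98% of that stretch the path is not yet at its end: the energy there lies 27.0 kcal/mol above the minimum at the product end of the path. The whole path has a reaction energy in electronic energy between the minima at the two ends of the path at B3LYP-D3(BJ)/def2-SVP in the gas phase that comes to -3.9 kcal/mol.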